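On the left of `[CH3:6][OH:5].FC(F)[C:8](C1OCCO1)=[O:9]>>[CH2:6]=[O:5].FC(F)[C@H:8](C1OCCO1)[OH:9]`, C6 carries the hydroxyl oxygen O5 and the hydrogen H6, and O5 carries H5. The second molecule presents a carbonyl group, C8-O9. C8 is bonded to two further carbons. One of these bears two fluorines. The other is a member of a five-membered ring that holds two oxygens, and both of those oxygens are bonded to this carbon. Reading across the arrow, H6-C8 and H5-O9 are new bonds, while H6-C6 and O5-H5 are lost. C6-O5 rises to a double bond and C8-O9 drops to a single bond. The products are `C=O` and `O[C@H](C(F)F)C1OCCO1`.

As drawn, from left to right, this step is an uncatalysed transfer of two hydrogens from an alcohol to a carbonyl group.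

Both hydrogens have to cross between the two molecules, and several questions are open. How high is the saddle point of this transfer? From which starting point is that height counted? And how does the number depend on the method that evaluates the energy at fixed structures?

An energy needs a convention: barriers are counted from the separated molecules; unless something else is named they are given in electronic energy, in the gas phase, at ωB97M-V/def2-TZVP//B3LYP-D3(BJ)/def2-SVP. For this transfer the calculation finds a 23.3 kcal/mol barrier in electronic energy above the separated molecules at ωB97M-V/def2-TZVP//B3LYP-D3(BJ)/def2-SVP in the gas phase.

The separated molecules are one starting point. The two partners also form a complex at the reactant end of the path, and that minimum is a second starting point. The same saddle point then carries a 30.4 kcal/mol barrier in electronic energy above the complex of the two partners at ωB97M-V/def2-TZVP//B3LYP-D3(BJ)/def2-SVP in the gas phase. How far apart do the two zeros lie at the level on which the geometries were optimised? Counted from the complex of the two partners the barrier in electronic energy at B3LYP-D3(BJ)/def2-SVP in the gas phase is 12.2 kcal/mol higher than counted from the separated molecules. Keep basis-set superposition in mind: with a double-zeta basis, partners that sit close use each other's basis functions, so the complex and the saddle point both come out a few kcal/mol too low relative to the separated molecules.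

What becomes of the barrier when the structures stay as they are and only the method for the energy is exchanged? With the saddle point and the minima on both sides kept as optimised at B3LYP-D3(BJ)/def2-SVP, the barrier in electronic energy above the separated molecules in the gas phase comes to 13.3 kcal/mol at B3LYP-D3(BJ)/def2-SVP, 11.2 kcal/mol at PBE0-D3(BJ)/def2-SVP, 17.1 kcal/mol at ωB97X-D/def2-SVP, 22.9 kcal/mol at ωB97X-D/def2-TZVP and 23.3 kcal/mol at ωB97M-V/def2-TZVP. Each of these entries can also be read against the geometry's own level. Taken one by one, going from B3LYP-D3(BJ)/def2-SVP to PBE0-D3(BJ)/def2-SVP//B3LYP-D3(BJ)/def2-SVP, in electronic energy in the gas phase, lowers the barrier, counted from the separated molecules, by 2.1 kcal/mol. Next, going from B3LYP-D3(BJ)/def2-SVP to ωB97X-D/def2-SVP//B3LYP-D3(BJ)/def2-SVP, in electronic energy in the gas phase, raises the barrier, counted from the separated molecules, by 3.8 kcal/mol. With the third method, going from B3LYP-D3(BJ)/def2-SVP to ωB97X-D/def2-TZVP//B3LYP-D3(BJ)/def2-SVP, in electronic energy in the gas phase, raises the barrier, counted from the separated molecules, by 9.6 kcal/mol.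

Where does the step lead? The step shows a reaction energy in electronic energy between the minima at the two ends of the path at B3LYP-D3(BJ)/def2-SVP in the gas phase that comes to -4.2 kcal/mol. The path also shows a reaction energy in electronic energy between the minima at the two ends of the path at ωB97M-V/def2-TZVP//B3LYP-D3(BJ)/def2-SVP in the gas phase that comes to -4.7 kcal/mol.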